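Let us start with what hangs on the reacting atoms: `N#CC[N:6]=[N+:5]=[N-:2].c1coc([C:7]#[CH:3])c1>>N#CC[n:6]1[n:5][n:2][c:7](-c2ccco2)[cH:3]1`. N6 bears a methylene carrying a cyano group, C7 bears a furan ring, and C3 bears a hydrogen. Two bonds form, N6-C3 and N2-C7. The product `N#CCn1cc(-c2ccco2)nn1` has a five-membered ring of three nitrogens and two carbons, with the furan ring still attached.

The step drawn here, read from left to right, is a 1,3-dipolar cycloaddition of an azide to an alkyne.

How high should this climb be? The forecaster reasoned that the cyanomethyl group should lower the unoccupied orbital of the azide. The furan ring was expected to raise the occupied orbital of the alkyne, and that pairing should ease the addition a little. The forecaster still expected a slow thermal addition without a metal. It reasoned that both linear partners would have to distort substantially in the transition state.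

And where should the step end? The forecaster expected it to release a great deal of energy. It reasoned that the new sigma bonds should outweigh the pi bonds given up, and that the new ring should add stabilization of its own. It thought that conjugation of the furan with the new ring should partly replace the conjugation lost with the alkyne.

Now we need a convention: what follows is electronic energy at ωB97M-V/def2-TZVP on geometries from B3LYP-D3(BJ)/def2-SVP in the gas phase, with each barrier counted from the separated molecules, wherever nothing else is named. The calculation arrives at an 18.7 kcal/mol barrier at ωB97M-V/def2-TZVP//B3LYP-D3(BJ)/def2-SVP in the gas phase, in electronic energy, above the separated molecules. The blind forecast of 23.0 kcal/mol for the barrier in electronic energy above the separated molecules at ωB97M-V/def2-TZVP//B3LYP-D3(BJ)/def2-SVP in the gas phase proved 4.3 kcal/mol too high.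

Let us walk along the kinds of energy from there. The next rung is zero-point energy, with a 19.4 kcal/mol barrier at ωB97M-V/def2-TZVP//B3LYP-D3(BJ)/def2-SVP in the gas phase, in electronic energy with zero-point energy, above the separated molecules. Enthalpy comes next, with a 19.1 kcal/mol barrier at ωB97M-V/def2-TZVP//B3LYP-D3(BJ)/def2-SVP in the gas phase, in enthalpy, above the separated molecules. On the free-energy rung we meet a 31.0 kcal/mol barrier at ωB97M-V/def2-TZVP//B3LYP-D3(BJ)/def2-SVP in the gas phase, in free energy (harmonic, 1 atm), above the separated molecules. The low modes come next, and they bring a 32.3 kcal/mol barrier at ωB97M-V/def2-TZVP//B3LYP-D3(BJ)/def2-SVP in the gas phase, in free energy (low modes after Grimme, 1 atm), above the separated molecules.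

One more choice remains on this ladder. For dissolved species, the standard state of a free energy is each species at unit molar concentration, in place of a fixed gas pressure. On that footing we write down a 29.1 kcal/mol barrier at ωB97M-V/def2-TZVP//B3LYP-D3(BJ)/def2-SVP in the gas phase, in free energy (harmonic, 1 M), above the separated molecules. The Grimme treatment on the same footing brings a 30.4 kcal/mol barrier at ωB97M-V/def2-TZVP//B3LYP-D3(BJ)/def2-SVP in the gas phase, in free energy (low modes after Grimme, 1 M), above the separated molecules.

Now the zero of the count. The two partners can sit together in a complex at the reactant end of the path, and from that minimum we get a 24.8 kcal/mol barrier at ωB97M-V/def2-TZVP//B3LYP-D3(BJ)/def2-SVP in the gas phase, in electronic energy, above the complex of the two partners. Counted from the complex of the two partners the barrier in electronic energy at B3LYP-D3(BJ)/def2-SVP in the gas phase is 8.1 kcal/mol higher than counted from the separated molecules. One caution: in a basis of this size each partner borrows the other's basis functions once the two are close, which lowers the complex and the transition state by a few kcal/mol against the separated molecules (basis-set superposition).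

Now to where the step leads. We note a reaction energy of -67.4 kcal/mol at B3LYP-D3(BJ)/def2-SVP in the gas phase, in electronic energy, between the minima at the two ends of the path. We also have a reaction energy of -69.2 kcal/mol at ωB97M-V/def2-TZVP//B3LYP-D3(BJ)/def2-SVP in the gas phase, in electronic energy, between the minima at the two ends of the path. We finish with a reaction energy of -75.3 kcal/mol at ωB97M-V/def2-TZVP//B3LYP-D3(BJ)/def2-SVP in the gas phase, in electronic energy, between the separate, relaxed molecules of the two sides. The blind forecast of -58.0 kcal/mol for the reaction energy in electronic energy between the separate, relaxed molecules of the two sides at ωB97M-V/def2-TZVP//B3LYP-D3(BJ)/def2-SVP in the gas phase proved 17.3 kcal/mol too high.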